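`C[C:4](C)=[N:1][C:6](=O)[N:3](C)C`

Two methyl groups sit on C4 and two methyl groups on N3 in the step `C[C:4](C)=[N:1][C:6](=O)[N:3](C)C>>C[C:4](C)([N:1]=[C:6]=O)[N:3](C)C`. Sorted by what happens to the bonds, this step stands with steps that start from one molecule, from a public data set, recomputed alike, in which likewise a carbon-nitrogen bond forms, a carbon-nitrogen bond breaks, a carbon-nitrogen single bond becomes a double bond and a carbon-nitrogen double bond becomes a single bond. For the class it counts which bonds change and which of them share an atom, nothing else in the molecule; no member has more than 10 non-hydrogen atoms.

The reactant is an open chain. C4 is an imine carbon, joined by a double bond to N1 and by single bonds to its two methyl groups. N1 has C6 as its only other neighbour. C6 is a carbonyl carbon: it has a double bond to oxygen, and its third neighbour is N3, the nitrogen of the dimethylamino group. Along the chain, three bonds separate C4 from N3, through N1 and C6. In this step the dimethylamino group changes its carbon: C4-N3 forms and N3-C6 breaks. C4-N1 drops to a single bond, and N1-C6 rises to a double bond. At the saddle point the reacting atoms C4, N1, C6 and N3 form a ring of four atoms. The product is an isocyanate. C4 now bears four singly bonded neighbours, N3 among them, and C6 stands between two double bonds, one to N1 and one to oxygen.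

Electronic energies in the gas phase, barriers from the minimum at the reactant end of the path; both levels on geometries from B3LYP-D3(BJ)/def2-SVP. At M06-2X/def2-TZVP this step's barrier is 44.1 kcal/mol, at ωB97M-V/def2-TZVP 42.6 kcal/mol: a move by -1.5 kcal/mol. Of its class 116 steps are computed alike: for them that move has a median of -1.6 kcal/mol, and eight of ten lie between -2.4 kcal/mol and -0.6 kcal/mol: this step lies inside that span. A next step of this class computed alike: its barrier at M06-2X/def2-TZVP plus the class's median, give or take 1.0 kcal/mol, is what to expect at ωB97M-V/def2-TZVP: it held in eight of ten or more of these steps. Taken as it is, this step's barrier at M06-2X/def2-TZVP misses the one at ωB97M-V/def2-TZVP by 1.5 kcal/mol; once the median is added the distance is 0.1 kcal/mol (the sum: 42.5 kcal/mol): within the allowance. This step belongs to the 116 steps counted.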